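The question is how high the barrier of the step `CN(C)C1C[N:7]([CH2:8][NH2:2])C1>>[NH2+:2]=[CH-:8].CN(C)C1C[NH:7]C1` lies and what its transition state looks like.

The forecaster thought of an elimination at C8 on seeing the structures. It pictured H8 passing to N7 as the C8-N7 bond broke. The forecaster reasoned that the amino group would help by pushing electron density toward C8. It argued that donation from the amino lone pair into the empty carbon orbital would be all that made such a unimolecular path conceivable. It judged that the elimination would be uphill all the same. The dimethylamino group was thought to be too remote from the reacting atoms to compensate. The forecaster concluded that the product pair would lie above the reactant. The barrier should come close to the reaction energy plus an extra for the three-center arrangement. The transition state should look like the products because the product pair would lie above the reactant. The C8-N7 bond was expected to be largely broken there. The hydrogen would stand near the middle between C8 and N7, shifted toward the acceptor. The forecaster expected C8-H8 to be stretched and N7-H8 to be still somewhat long. It concluded that the transition state would be late.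

Now the structures as drawn. In the reactant C8 is bonded to N7, N2, H8 and a second hydrogen, and N7 belongs to the ring that bears the dimethylamino group. In the products the former H8 sits on N7, and C8 keeps N2 and the second hydrogen, with a formal negative charge on C8 and a formal positive charge on N2. N7-H8 forms, C8-H8 and C8-N7 break, and C8-N2 rises to a double bond.

The energies come next, and the path is the place to begin. In the calculation, the path has a single stage. Barriers are counted from the minimum at the reactant end of the path; unless something else is named they are given in electronic energy, in the gas phase, at ωB97M-V/def2-TZVP//B3LYP-D3(BJ)/def2-SVP. For the step as a whole the calculation has a 49.0 kcal/mol reaction energy in electronic energy between the minima at the two ends of the path at ωB97M-V/def2-TZVP//B3LYP-D3(BJ)/def2-SVP in the gas phase. The climb to the top of the path is the quantity asked about. The barrier in electronic energy above the minimum at the reactant end of the path in the gas phase, always with the saddle point and the minima on both sides as optimised at B3LYP-D3(BJ)/def2-SVP, comes to 67.3 kcal/mol at B3LYP-D3(BJ)/def2-SVP, 75.0 kcal/mol at M06-2X/def2-TZVP and 73.6 kcal/mol at ωB97M-V/def2-TZVP. The blind forecast of 68.0 kcal/mol for the barrier in electronic energy above the minimum at the reactant end of the path at ωB97M-V/def2-TZVP//B3LYP-D3(BJ)/def2-SVP in the gas phase lies 5.6 kcal/mol under the calculated value.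

The answer now turns to the geometry, bond by bond, and the moving hydrogen is the atom to watch. The bond it leaves has C8-H8 at 1.10 Å at the reactant end of the path and C8-H8 at 1.21 Å at the transition state. The forecast of 1.40 Å for C8-H8 is 0.19 Å longer than the calculated value. For the bond it enters, the optimised structures give N7-H8 at 1.02 Å at the product end of the path and N7-H8 at 1.38 Å at the transition state. The forecast of 1.22 Å for N7-H8 is 0.16 Å shorter than the calculated value. The third length belongs to the bond between C8 and the ring nitrogen, with C8-N7 at 1.45 Å at the reactant end of the path and C8-N7 at 2.27 Å at the transition state.

By bond order is meant the Wiberg bond order in the IAO basis, by charge the IAO charge, at B3LYP-D3(BJ)/def2-SVP. The charges of the atoms around the moving hydrogen are the next thing to read. The calculation assigns C8 with a charge of -0.04 e at the reactant end of the path and C8 with a charge of -0.22 e at the transition state. Beside them stand N7 with a charge of -0.27 e at the reactant end of the path and N7 with a charge of -0.42 e at the transition state. The migrating atom appears as H8 with a charge of 0.13 e at the reactant end of the path and H8 with a charge of 0.22 e at the transition state.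

How far has each bond come? The bond order of C8-H8 at the transition state, 0.62, is larger than that of C8-N7, 0.49. The other two bonds show an N7-H8 bond order of 0.31 at the transition state and a C8-N2 bond order of 1.45. For the bonds to the moving hydrogen, N7-H8 stands at 33% of its change in bond order, and C8-H8 stands at 34% of its change in bond order. For the bond from C8 to the ring nitrogen, C8-N7 stands at 51% of its change in bond order. On average the three forming and breaking bonds stand at 39% of their change in bond order. The blind forecast that the transition state would be late does not hold: the transition state is early.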